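`C[Si](C)(C)C[C@@H:3]1[CH:2]=[CH:9][CH2:8][S@@:7](=O)[O:5]1`

In the reactant, C3 carries the trimethylsilylmethyl group and is bonded to the ring oxygen O5. C8 is a methylene joined to the sulfur S7, which bears one further oxygen. C2 and C9 hold the double bond of the ring, and the ring as drawn counts six atoms. The step as drawn is `C[Si](C)(C)C[C@@H:3]1[CH:2]=[CH:9][CH2:8][S@@:7](=O)[O:5]1>>C[Si](C)(C)C/[CH:3]=[CH:2]\[CH:9]=[CH2:8].O=[S:7]=[O:5]`. As drawn, from left to right, this step is a retro-hetero-Diels-Alder loss of sulfur dioxide from a sultine to a diene. The bonds C8-S7 and C3-O5 break. C9-C2 drops to a single bond, C8-C9 and C2-C3 each rise to a double bond, and O5-S7 rises to a double bond.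

From the structures one would expect C3-O5 to break readily, with some carbocation character at C3. The forecaster reasoned that the silicon beta to C3 would help this cleavage strongly. It reasoned that the carbon-silicon bond would align with the empty orbital developing at C3. The forecaster thought C8-S7 weak in its own right and expected it to break with small penalty. The forecaster judged such rings fragile, and it concluded that the barrier should reflect that fragility. For the reaction energy, the forecaster reasoned that two single bonds would be traded for one extra carbon-carbon pi bond and one extra sulfur-oxygen pi bond. The forecaster expected mild conjugative stabilization in the diene. It expected the electronic energy to rise on fragmentation, with the ring the slightly more stable side.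

Unless something else is named, an energy here is an electronic energy at ωB97M-V/def2-TZVP on geometries from B3LYP-D3(BJ)/def2-SVP in the gas phase, and a barrier is counted from the reactant at its lowest located minimum. On this footing the calculation gives a barrier in electronic energy above the reactant at its lowest located minimum at ωB97M-V/def2-TZVP//B3LYP-D3(BJ)/def2-SVP in the gas phase that comes to 27.8 kcal/mol. The blind forecast of 18.0 kcal/mol for the barrier in electronic energy above the reactant at its lowest located minimum at ωB97M-V/def2-TZVP//B3LYP-D3(BJ)/def2-SVP in the gas phase came out 9.8 kcal/mol too low.

Zero-point energy is the vibrational energy that a molecule keeps even in its lowest vibrational state. With this term included, the saddle point stands at a barrier in electronic energy with zero-point energy above the reactant at its lowest located minimum at ωB97M-V/def2-TZVP//B3LYP-D3(BJ)/def2-SVP in the gas phase that comes to 26.3 kcal/mol. Enthalpy comes next, with a barrier in enthalpy above the reactant at its lowest located minimum at ωB97M-V/def2-TZVP//B3LYP-D3(BJ)/def2-SVP in the gas phase that comes to 26.4 kcal/mol. The harmonic free energy then shows a barrier in free energy (harmonic, 1 atm) above the reactant at its lowest located minimum at ωB97M-V/def2-TZVP//B3LYP-D3(BJ)/def2-SVP in the gas phase that comes to 26.5 kcal/mol. With the low modes treated after Grimme, the step has a barrier in free energy (low modes after Grimme, 1 atm) above the reactant at its lowest located minimum at ωB97M-V/def2-TZVP//B3LYP-D3(BJ)/def2-SVP in the gas phase that comes to 26.3 kcal/mol. The other standard state brings a barrier in free energy (harmonic, 1 M) above the reactant at its lowest located minimum at ωB97M-V/def2-TZVP//B3LYP-D3(BJ)/def2-SVP in the gas phase that comes to 26.5 kcal/mol and a barrier in free energy (low modes after Grimme, 1 M) above the reactant at its lowest located minimum at ωB97M-V/def2-TZVP//B3LYP-D3(BJ)/def2-SVP in the gas phase that comes to 26.3 kcal/mol.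

The count can also start from the end of the path itself, which yields a barrier in electronic energy above the minimum at the reactant end of the path at ωB97M-V/def2-TZVP//B3LYP-D3(BJ)/def2-SVP in the gas phase that comes to 27.8 kcal/mol.

The path closes on an 8.2 kcal/mol reaction energy in electronic energy between the minima at the two ends of the path at ωB97M-V/def2-TZVP//B3LYP-D3(BJ)/def2-SVP in the gas phase. The same end points carry an 8.7 kcal/mol reaction energy in electronic energy between the minima at the two ends of the path at B3LYP-D3(BJ)/def2-SVP in the gas phase. The two sides as molecules apart show a 10.2 kcal/mol reaction energy in electronic energy between the separate, relaxed molecules of the two sides at ωB97M-V/def2-TZVP//B3LYP-D3(BJ)/def2-SVP in the gas phase. The blind forecast of 6.0 kcal/mol for the reaction energy in electronic energy between the separate, relaxed molecules of the two sides at ωB97M-V/def2-TZVP//B3LYP-D3(BJ)/def2-SVP in the gas phase came out 4.2 kcal/mol too low. This step's numbers are for its endo transition state.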